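Look at what is drawn on the board, `O=[S:7]1(=O)[CH2:8][CH:9]=[CH:1][C@H:4]1c1ccc(Br)cc1` and `O=[S:7]1(=O)[CH2:8][CH:9]=[CH:1][C@@H:4]1C1CCC1`. Each ring has five atoms: S7 with its two oxygens, the methylene carbon C8, then C9 and C1 joined by the double bond, and C4, which carries the group. What differs? Only that group on C4: a 4-bromophenyl ring in one member, a cyclobutyl ring in the other.

Which bonds must change? Two bonds break, C4-S7 and C8-S7. C8-C9 rises to a double bond, C1-C4 rises to a double bond, and C9-C1 drops to a single bond. What leaves is sulfur dioxide, and what remains is a diene, `[CH2:8]=[CH:9]/[CH:1]=[CH:4]/c1ccc(Br)cc1` in one member and `[CH2:8]=[CH:9]/[CH:1]=[CH:4]/C1CCC1` in the other. The changed group stands directly on C4, an atom that loses its bond to S7.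

What would you guess from the structures alone? The forecaster reasoned that the aryl ring would conjugate with the pi system developing at C4 in the transition state. It reasoned that a cyclobutyl ring would extend no conjugation and would give its transition state less stabilisation. The forecaster expected the benzylic carbon-sulfur bond to stretch more willingly than an ordinary one. The forecaster concluded that the 4-bromophenyl member would have the lower barrier and guessed a figure for the gap.

Energies are given in electronic energy at ωB97M-V/def2-TZVP//B3LYP-D3(BJ)/def2-SVP in the gas phase, unless something else is named, and a barrier is counted from the reactant at its lowest located minimum. Concerning the direction, the blind forecast that the 4-bromophenyl member would have the lower barrier holds: the barrier in electronic energy above the reactant at its lowest located minimum at ωB97M-V/def2-TZVP//B3LYP-D3(BJ)/def2-SVP in the gas phase for the cyclobutyl member, 32.7 kcal/mol, is higher than that for the 4-bromophenyl member, 29.4 kcal/mol. The blind forecast of 3.0 kcal/mol for the gap by which the 4-bromophenyl member would lie below the other, both barriers taken in electronic energy above the reactant at its lowest located minimum at ωB97M-V/def2-TZVP//B3LYP-D3(BJ)/def2-SVP in the gas phase, came out 0.3 kcal/mol too small, which counts as a hit. Read from one member to the other, the barrier in electronic energy above the reactant at its lowest located minimum at ωB97M-V/def2-TZVP//B3LYP-D3(BJ)/def2-SVP in the gas phase of the cyclobutyl member lies 3.3 kcal/mol above that of the 4-bromophenyl member.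

Now step inside each transition state. Charges are IAO charges and bond orders are Wiberg bond orders in the IAO basis, at B3LYP-D3(BJ)/def2-SVP. The changed group stands on C4, and the bond to ask about now is C4-S7. C4-S7 at the transition state of the cyclobutyl member, 2.38 Å, is shorter than that bond at the transition state of the 4-bromophenyl member, 2.42 Å. Then take the bond at the methylene end of the ring, C8-S7. C8-S7 at the transition state of the cyclobutyl member, 2.28 Å, is longer than that bond at the transition state of the 4-bromophenyl member, 2.21 Å.

And inside one member, how do the two distances compare? C8-S7 at the transition state of the 4-bromophenyl member, 2.21 Å, is shorter than C4-S7, 2.42 Å. C8-S7 at the transition state of the cyclobutyl member, 2.28 Å, is shorter than C4-S7, 2.38 Å. As for the place on the path, the transition state is central in both members.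

What does S7 carry at this point? The charge on S7 at the transition state of the cyclobutyl member, 1.49 e, is more negative than that at the transition state of the 4-bromophenyl member, 1.52 e. And the two carbons that part from it? The two members are about the same in the charge on C8 and the charge on C4, all at the transition state.

Where does the step end? The reaction energy in electronic energy between the separate, relaxed molecules of the two sides at ωB97M-V/def2-TZVP//B3LYP-D3(BJ)/def2-SVP in the gas phase for the cyclobutyl member, 17.1 kcal/mol, is higher than that for the 4-bromophenyl member, 13.6 kcal/mol.

Return to the barriers for a moment: the barrier in electronic energy above the reactant at its lowest located minimum at B3LYP-D3(BJ)/def2-SVP in the gas phase for the 4-bromophenyl member, 15.7 kcal/mol, is lower than that for the cyclobutyl member, 17.9 kcal/mol.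

Does the C8-S7 distance at the transition state go along with the barrier in this pair?

In this pair the lower barrier in electronic energy above the reactant at its lowest located minimum at ωB97M-V/def2-TZVP//B3LYP-D3(BJ)/def2-SVP in the gas phase goes with the shorter C8-S7 distance at the transition state.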